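Bonds to make and break in `C[Si](C)(C)/[CH:4]=[CH:1]\[CH2:5][O:9][C:8]#[N:3]>>C[Si](C)(C)[C@@H:4]([CH:1]=[CH2:5])[N:3]=[C:8]=[O:9]`: N3-C4 forms and O9-C5 breaks. Walking along the chain on the left: the silicon is bonded to C4, C4 is double-bonded to C1, C1 carries the methylene carbon C5, C5 holds O9, and O9 carries the cyano group, with C8 triple-bonded to N3. On the right C4 keeps the silicon and has N3 on it as well. So C1-C4 drops to a single bond and C5-C1 rises to a double bond. At the other end of the chain C8-O9 rises to a double bond, while N3-C8 is drawn triple on the left and double on the right. The step drawn here, read from left to right, is a [3,3]-sigmatropic rearrangement of an allylic cyanate or thiocyanate to an isocyanate or isothiocyanate. At the saddle point the reacting atoms N3, C4, C1, C5, O9 and C8 form a ring of six atoms.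

The drawings give me all of that and stop there. Two things stay open. How high is the barrier at the level where the structures were found? And how far does that number differ from level to level?

The saddle point and the minima on both sides were optimised at B3LYP-D3(BJ)/def2-SVP. Every other level below is a single point on those structures. Note to self: energies are given in electronic energy at B3LYP-D3(BJ)/def2-SVP in the gas phase, unless something else is named, and a barrier is counted from the reactant at its lowest located minimum.

On the optimised structures the calculation finds a barrier in electronic energy above the reactant at its lowest located minimum at B3LYP-D3(BJ)/def2-SVP in the gas phase that comes to 14.3 kcal/mol. Going on to the product, the step comes out with a -30.4 kcal/mol reaction energy in electronic energy between the reactant and the product, each at its lowest located minimum at B3LYP-D3(BJ)/def2-SVP in the gas phase.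

Functionals next, with the basis set kept. The single point to look at is B3LYP/def2-SVP. Here the saddle point sits at a barrier in electronic energy above the reactant at its lowest located minimum at B3LYP/def2-SVP//B3LYP-D3(BJ)/def2-SVP in the gas phase that comes to 16.7 kcal/mol. From B3LYP-D3(BJ)/def2-SVP to B3LYP/def2-SVP//B3LYP-D3(BJ)/def2-SVP the barrier, counted from the reactant at its lowest located minimum, rises by 2.4 kcal/mol; both barriers are in electronic energy in the gas phase. For the whole step there is a -29.8 kcal/mol reaction energy in electronic energy between the reactant and the product, each at its lowest located minimum at B3LYP/def2-SVP//B3LYP-D3(BJ)/def2-SVP in the gas phase.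

Then basis sets, with the functional kept. How high is the barrier with another basis set? The next single point is B3LYP-D3(BJ)/6-31G(d). The calculation now has a barrier in electronic energy above the reactant at its lowest located minimum at B3LYP-D3(BJ)/6-31G(d)//B3LYP-D3(BJ)/def2-SVP in the gas phase that comes to 13.4 kcal/mol. From B3LYP-D3(BJ)/def2-SVP to B3LYP-D3(BJ)/6-31G(d)//B3LYP-D3(BJ)/def2-SVP the barrier, counted from the reactant at its lowest located minimum, moves by 0.9 kcal/mol, which counts as about the same; both barriers are in electronic energy in the gas phase. The whole step comes with a -26.6 kcal/mol reaction energy in electronic energy between the reactant and the product, each at its lowest located minimum at B3LYP-D3(BJ)/6-31G(d)//B3LYP-D3(BJ)/def2-SVP in the gas phase.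

One more basis set remains. The last single point gives a barrier in electronic energy above the reactant at its lowest located minimum at B3LYP-D3(BJ)/def2-TZVP//B3LYP-D3(BJ)/def2-SVP in the gas phase that comes to 12.1 kcal/mol. From B3LYP-D3(BJ)/def2-SVP to B3LYP-D3(BJ)/def2-TZVP//B3LYP-D3(BJ)/def2-SVP the barrier, counted from the reactant at its lowest located minimum, falls by 2.2 kcal/mol; both barriers are in electronic energy in the gas phase. From reactant to product the step ends with a -28.9 kcal/mol reaction energy in electronic energy between the reactant and the product, each at its lowest located minimum at B3LYP-D3(BJ)/def2-TZVP//B3LYP-D3(BJ)/def2-SVP in the gas phase.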